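`C[N:1]1[C:2](=[O:4])[C:5](=O)[C:6](Cl)=[C:3]1c1c(F)c(F)c(F)c(F)c1F>>C/[N:1]=[C:3](\c1c(F)c(F)c(F)c(F)c1F)[C:6](Cl)=[C:5]=O.[C-:2]#[O+:4]`

`C[N:1]1[C:2](=[O:4])[C:5](=O)[C:6](Cl)=[C:3]1c1cccc(C#N)c1>>C/[N:1]=[C:3](\c1cccc(C#N)c1)[C:6](Cl)=[C:5]=O.[C-:2]#[O+:4]`

As drawn, from left to right, either reaction is a loss of carbon monoxide from a pyrrole-2,3-dione to an imidoylketene.

What stays the same in both reactions is the core, a five-membered ring of one nitrogen and four carbons. N1 carries a methyl group. C2 and C5 are neighbouring carbonyl carbons, C2 with its oxygen O4. C6 carries the chlorine and is double-bonded to C3, and C3 closes the ring back to N1.

In the pentafluorophenyl member and the 3-cyanophenyl member alike, the same two bonds break, N1-C2 and C2-C5, and no new bond forms between atoms that start apart. That cuts C2 out of the ring with O4 still on it, and this pair leaves as carbon monoxide, with C2-O4 rising to a triple bond. What remains opens into a chain. N1-C3 rises to a double bond, giving an imine with the methyl group on N1. C6-C3 drops to a single bond and C5-C6 rises to a double bond. C5 ends as the ketene carbon with its oxygen, and C6 keeps the chlorine.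

The one group that changes stands on C3. In the pentafluorophenyl member it is a benzene ring with fluorine on all five free positions. In the 3-cyanophenyl member it is a benzene ring with one cyano group, meta to C3. Either way the ring is bonded straight to C3, an atom with neither breaking bond on it but directly beside N1, which has one.

Every barrier below is computed at B3LYP-D3(BJ)/def2-SVP in the gas phase; both kinds of energy are computed on one set of geometries, optimised at B3LYP-D3(BJ)/def2-SVP, with the harmonic frequencies from there; two barriers that lie 1.0 kcal/mol or less apart count as too close to call; for either member a barrier is the height above the reactant at its lowest located minimum; 298.15 K and 1 atm, ideal gas, are the conditions of the free energies.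

In electronic energy, the pentafluorophenyl member has a barrier of 48.2 kcal/mol and the 3-cyanophenyl member one of 49.8 kcal/mol: the two lie 1.6 kcal/mol apart, and the pentafluorophenyl member has the lower barrier.

In free energy the barrier is 43.1 kcal/mol for the pentafluorophenyl member and 44.5 kcal/mol for the 3-cyanophenyl member: the two lie 1.4 kcal/mol apart, and the pentafluorophenyl member has the lower barrier.

Going from electronic energy to free energy, the barrier of the pentafluorophenyl member moves by -5.1 kcal/mol, that of the 3-cyanophenyl member by -5.3 kcal/mol: the gap (the 3-cyanophenyl member's barrier less the pentafluorophenyl member's) goes from +1.6 kcal/mol to +1.4 kcal/mol and so moves by 0.2 kcal/mol.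

Over 218 counted pairs, made of 155 reactions of this class, the sizes of the moves have these medians: 4.6 kcal/mol for a barrier, 0.3 kcal/mol for a gap; for eight of ten gaps the move is 0.7 kcal/mol or less; counted over the 152 pairs whose gap is called in electronic energy: the same order in free energy in 146, the other order in none, too close to call in 6; the count takes in this pair too.

Turning to a further pair of the class, the estimate of the gap in free energy is the gap in electronic energy, to within 0.7 kcal/mol in eight cases of ten; against a gap's 0.3 kcal/mol, a barrier's own median move is 4.6 kcal/mol: twice as much or more; how true the harmonic treatment is lies outside these numbers.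

This pair's gap moves by 0.2 kcal/mol, within the allowance of 0.7 kcal/mol; and the order stands: the lower barrier is the pentafluorophenyl member's in electronic energy and in free energy.

How often such an estimate holds was counted on some computed cases of the class; for further cases it may hold less often.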